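A: Take the reaction as drawn: `C=[CH:6][O:2][C:9](=C)[N:7](C)O>>C=[CH:6][N:7](C)O.C=[C:9]=[O:2]`.

B: What came to the forecaster's mind at first sight?

A: The forecaster pictured a four-centre exchange running in a single motion.

B: Before we go on, walk me through the atoms.

A: O2 is bonded to C6 of the vinyl group and also to C9. C9 carries N7 and a methylene end. N7 bears a methyl group and a hydroxyl group.

B: And which bonds have to change?

A: N7-C6 forms. C6-O2 breaks, and N7-C9 breaks. C9-O2 rises to a double bond, which leaves the ketene as a separate molecule. The reacting atoms N7, C9, O2 and C6 make a ring of four atoms at the transition state.

B: What reasoning led toward the height of the climb?

A: The forecaster reasoned that a tight ring of four atoms would be poorly stabilised. It expected that tight geometry to dominate the electronic barrier.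

B: And where on the path would the saddle sit?

A: The forecaster thought the hydroxyl group would lower the nucleophilicity of N7 somewhat. It judged that the ketene would be an energetically demanding fragment, so that the saddle should feel no strong pull toward the reactant side. It expected a central transition state.

B: What about the two bonds that break?

A: Both should be stretched by a like amount at that saddle. The forecaster guessed a length for each.

B: Then over to the calculation. How does C6-O2 look?

A: The calculation has C6-O2 measuring 1.37 Å at the reactant end of the path, then C6-O2 measuring 1.78 Å at the transition state. The forecast of 1.95 Å for C6-O2 is 0.17 Å longer than the calculated value.

B: And the other bond that breaks, N7-C9?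

A: The optimised structures give N7-C9 measuring 1.41 Å at the reactant end of the path, then N7-C9 measuring 1.47 Å at the transition state. The forecast of 1.90 Å for N7-C9 is 0.43 Å longer than the calculated value.

B: What of the new bond?

A: The saddle point shows N7-C6 measuring 1.80 Å, and the path ends with N7-C6 measuring 1.39 Å at the product end of the path.

B: How far has each bond come in electronic terms?

A: For the counting, bond orders are Wiberg bond orders in the IAO basis and charges are IAO charges. The saddle point carries a bond order of 0.55 for N7-C6 at the transition state, a bond order of 0.50 for C6-O2 and a bond order of 0.90 for N7-C9. On the ketene side it has a bond order of 1.23 for C9-O2. N7-C6 has made 49% of its change in bond order, and C6-O2 has made 51% of its change in bond order. N7-C9 has made 15% of its change in bond order. The three forming and breaking bonds have made 38% of their change in bond order on average. The blind forecast that the transition state would be central does not hold: this is an early transition state.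

B: How does the sequence run along the path?

A: Along the path the bonds change in one stage. Along the path C6-O2 and N7-C6 change together, and along the path N7-C9 lags behind N7-C6.

B: Do the atoms of the ring change their charges on the way up?

A: Nitrogen goes from -0.07 e on N7 at the reactant end of the path to 0.12 e on N7 at the transition state. Oxygen goes from -0.31 e on O2 at the reactant end of the path to -0.43 e on O2 at the transition state.

B: That leaves the energy. How high is the climb?

A: One convention comes ahead of the figures: what follows is electronic energy at B3LYP-D3(BJ)/def2-SVP in the gas phase wherever nothing else is named, with each barrier counted from the minimum at the reactant end of the path. The step as a whole carries a 2.2 kcal/mol reaction energy in electronic energy between the minima at the two ends of the path at B3LYP-D3(BJ)/def2-SVP in the gas phase. For the climb itself, the calculation reaches a barrier in electronic energy above the minimum at the reactant end of the path at M06-2X/def2-TZVP//B3LYP-D3(BJ)/def2-SVP in the gas phase that comes to 50.6 kcal/mol. Beside it stands a barrier in electronic energy above the minimum at the reactant end of the path at ωB97M-V/def2-TZVP//B3LYP-D3(BJ)/def2-SVP in the gas phase that comes to 48.5 kcal/mol. The method of the geometries delivers a barrier in electronic energy above the minimum at the reactant end of the path at B3LYP-D3(BJ)/def2-SVP in the gas phase that comes to 48.9 kcal/mol. The blind forecast of 41.0 kcal/mol for the barrier in electronic energy above the minimum at the reactant end of the path at B3LYP-D3(BJ)/def2-SVP in the gas phase lies 7.9 kcal/mol under the calculated value.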